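In `C[S@@:7]([CH2:3][C:5](c1ccc(F)cc1)=[CH2:2])=[O:9]>>C[S:7][O:9][CH2:2][C:5](c1ccc(F)cc1)=[CH2:3]`, C2-O9 has to be made and C3-S7 has to be broken.

As drawn, from left to right, this step is a [2,3]-sigmatropic rearrangement of an allylic sulfoxide or selenoxide (the Mislow-Evans type).

What is the molecule on the left? It is an allylic methyl sulfoxide with an aryl group on its alkene. S7 carries a methyl group, the oxygen O9 through a double bond as drawn, and the methylene carbon C3. The drawing gives S7 a defined configuration.

What lies beyond the sulfur on that side? C3 is joined to C5, and C5 is joined through a double bond to the methylene end C2. C5 also carries a para-fluorophenyl ring, whose fluorine stands para to C5.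

What is the molecule on the right? It is a sulfenate ester: S7 carries the methyl group and O9, and O9 carries C2. The drawing gives S7 no configuration on this side, and C3 is now the methylene end of the alkene.

What becomes of the other bonds among the reacting atoms? C5-C3 rises to a double bond, C2-C5 drops to a single bond, and S7-O9 drops to a single bond.

A reaction energy is the difference between the reactant and the product, each at its lowest located minimum; the energies are electronic, in the gas phase; one set of geometries, optimised at B3LYP-D3(BJ)/def2-SVP, serves both levels.

This step's reaction energy reads -10.9 kcal/mol at B3LYP-D3(BJ)/def2-SVP and 2.3 kcal/mol at B3LYP-D3(BJ)/def2-TZVP: a shift of +13.2 kcal/mol; so the reaction energy changes sign with the level.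

Within the class, over 191 counted steps, the median shift is +11.6 kcal/mol and eight of ten fall between +6.4 kcal/mol and +13.1 kcal/mol; among those counted, this step lies over that span.

For a further step in this class, the estimate of the reaction energy at B3LYP-D3(BJ)/def2-TZVP is the value at B3LYP-D3(BJ)/def2-SVP plus 11.6 kcal/mol, usually to within 5.2 kcal/mol, that span's farthest reach from its median; the margin is on the shift between the two levels alone, not on how accurate either level is.

Applied to this step, the rule turns -10.9 kcal/mol into 0.7 kcal/mol (plus 11.6 kcal/mol); the calculation at B3LYP-D3(BJ)/def2-TZVP has 2.3 kcal/mol, a gap of 1.6 kcal/mol, inside the margin; taken over unchanged, the value at B3LYP-D3(BJ)/def2-SVP would lie 13.2 kcal/mol from the one at B3LYP-D3(BJ)/def2-TZVP; since the margin is the span's longer side, a step beyond the end nearer the median can still lie inside it.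

How often such an estimate holds was counted on some computed cases of the class; for further cases it may hold less often.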